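In the reactant `C=[CH:6][CH:2](C)[C-:5]=[NH2+:3]` the divalent carbon C5 carries a formal negative charge and is drawn with a double bond to the positively charged amino nitrogen N3. Its other neighbour is the saturated carbon C2, which bears a hydrogen, a methyl group and the vinyl group whose inner carbon is C6. In the product `C=[CH:6]/[C:5]([NH2:3])=[CH:2]/C` the vinyl group sits on C5, N3 is a plain amino group, and C5 and C2 are joined by a double bond. Between the two pictures C5-C6 forms and C2-C6 breaks. C5-N3 drops to a single bond, and C5-C2 rises to a double bond. C2, C5 and C6 are the three reacting carbons, so the vinyl carbon must bridge the other two in a triangle.

The forecaster reasoned that the lone pair on nitrogen fills the empty orbital on C5, that this stabilises the carbene, and that it blocks the orbital meant to accept the migrating group. The barrier should therefore exceed that of a simple alkylcarbene. The forecaster thought that the pi system of the vinyl group could bridge C2 and C5, which would take part of that cost away again. For the geometry it pictured a bridged triangle in which the breaking bond would be stretched and the forming bond would still be the longer of the two. The forecaster argued that the amino donation would have to be partly switched off before C5 could accept C6, so bond formation was expected to be delayed. The forecaster judged the breaking of C2-C6 to be further along than the making of C5-C6.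

Bond orders (Wiberg, IAO basis) and IAO charges are ours, at B3LYP-D3(BJ)/def2-SVP on the geometries of the RGD1 data set. The saddle point and the energies are that set's own: electronic energies at B3LYP-D3/TZVP in the gas phase, each side as the set optimised it. The set assigned the saddle point to this reaction with a trained classifier, and it reports no path followed from it at a DFT level.

At the saddle point the reacting atoms form a ring of three, and there C2-C6 at the transition state, 1.76 Å, is longer than C5-C6, 1.67 Å. For the new bond, the blind forecast of 1.90 Å for C5-C6 at the transition state was 0.23 Å too long. The forecast of 1.75 Å for C2-C6 was 0.01 Å too short, which counts as a hit. The bond orders belonging to these lengths are a C5-C6 bond order of 0.68 and a C2-C6 bond order of 0.59. Turning to how far each has come: the forecast that C2-C6 would be further along than C5-C6 at the transition state does not hold: C5-C6 is further along than C2-C6 at the transition state; by the shares of their change, 62% for C5-C6 and 40% for C2-C6. The two bonds that only change order show a C5-N3 bond order of 1.27 and a C5-C2 bond order of 1.28. As to where the triangle stands between the two sides, the two forming and breaking bonds have made 51% of their change in bond order on average, and the saddle point is central.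

What does this rearrangement cost? The calculation finds a 33.3 kcal/mol barrier above the reactant. On that height, the blind forecast of 27.0 kcal/mol for the barrier was 6.3 kcal/mol too low. Comparing the two sides yields a reaction energy that comes to -38.2 kcal/mol. The way back faces a 71.5 kcal/mol reverse barrier above the product.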